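I have one drawing in front of me: `O=c1o[cH:4][cH:1][c:7](C(F)(F)F)[cH:3]1.CO[C:8]#[C:6]C>>CO[C:8]1=[C:6](C)[C@@H:3]2C(=O)O[C@H:4]1[CH:1]=[C:7]2C(F)(F)F`. The forecaster pictured the ring as a four-carbon unit with C3 and C4 as its ends, and it pictured the triple bond as the two-carbon unit. As drawn, from left to right, this step is a Diels-Alder reaction of a 2-pyrone with an alkyne. Partner A is `O=c1[cH:3][c:7](C(F)(F)F)[cH:1][cH:4]o1`, which bears C1, C3, C4 and C7, and partner B is `C[C:6]#[C:8]OC`, which bears C6 and C8.

I read the labels next. C3 is bonded to C7 and to the carbonyl carbon of the ring. C7 bears the trifluoromethyl group. C4 is bonded to the ring oxygen and to C1. In partner B, C8 bears the methoxy group and C6 bears the methyl group. The drawing demands two new bonds: C3-C6 forms and C4-C8 forms. In the ring, C7-C1 rises to a double bond. C3-C7 and C1-C4 drop to single bonds. C6-C8 goes from a triple bond to a double bond.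

Now I follow the forecaster. The forecaster judged partner A to be poor in electrons, with the trifluoromethyl group on C7 and the ester within the ring. It judged partner B to be rich in electrons, with the methoxy group on C8 pushing charge onto C6. It reasoned that electrons should flow mainly from the filled orbital of partner B into the empty orbital of partner A. C6 should lead the attack. The forecaster argued that C3 should be the target. Bonding at C3 would place negative charge on C7 and the trifluoromethyl group would stabilise it. The forecaster thought that the ester carbonyl should help as well, which is probably mistaken: that carbonyl can delocalise the charge after bonding at C4, but not after bonding at C3. C8 was thought to be the less nucleophilic end. It should carry a developing positive charge, eased by the methoxy oxygen. So C3-C6 should be the short bond at the saddle point and C4-C8 should be the long one. The forecaster expected a strongly uneven transition state.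

The barrier came next in that reasoning. The forecaster reasoned that the ring should give up its delocalised stabilisation. It also thought that an alkyne would be a reluctant partner next to an alkene. The forecaster judged the forming bonds to be stretched but clearly partly made. It expected a heavily distorted ring too. From both it concluded that the transition state would be central.

I turn to the optimised saddle point and take the new bonds one at a time. The structure has a C3-C6 distance of 2.42 Å at the transition state. The forecast of 2.15 Å for C3-C6 was 0.27 Å too short. The second new bond stands at a C4-C8 distance of 2.12 Å. The forecast of 2.65 Å for C4-C8 was 0.53 Å too long. I follow both bonds to the product end of the path. There I find a C3-C6 distance of 1.54 Å at the product end of the path and a C4-C8 distance of 1.53 Å.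

Distances are done. I turn to the bonding itself. Bond orders are Wiberg bond orders in the IAO basis and charges are IAO charges, at B3LYP-D3(BJ)/def2-SVP. At the saddle point I read a bond order of 0.25 for C3-C6 at the transition state and a bond order of 0.35 for C4-C8. The ring bonds come next. I read a bond order of 1.40 for C7-C1, a bond order of 1.41 for C3-C7 and a bond order of 1.36 for C1-C4. The partner B bond gives a bond order of 2.29 for C6-C8.

What is the motion across the saddle point? The calculation has a single imaginary frequency of 466i cm-1. C3-C6 makes up 34% of the stretching of the two forming bonds in the imaginary mode, and C4-C8 makes up 66% of the stretching of the two forming bonds in the imaginary mode. Along the path the bonds change in one stage.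

How far have the new bonds come? C3-C6 has made 26% of its change in bond order at the transition state, and C4-C8 has made 37% of its change in bond order. The two forming bonds have made 31% of their change in bond order on average. The blind forecast that the transition state would be central does not hold: this is an early transition state.

Now the energy of the step. The level is ωB97M-V/def2-TZVP//B3LYP-D3(BJ)/def2-SVP in the gas phase and the energies are given in electronic energy, unless something else is named; a barrier is counted from the complex of the two partners. Across the whole step the calculation has a reaction energy of -40.5 kcal/mol in electronic energy between the minima at the two ends of the path at ωB97M-V/def2-TZVP//B3LYP-D3(BJ)/def2-SVP in the gas phase. The climb to the saddle point comes out as a barrier of 27.4 kcal/mol in electronic energy above the complex of the two partners at ωB97M-V/def2-TZVP//B3LYP-D3(BJ)/def2-SVP in the gas phase. The blind forecast of 24.0 kcal/mol for the barrier in electronic energy above the complex of the two partners at ωB97M-V/def2-TZVP//B3LYP-D3(BJ)/def2-SVP in the gas phase was 3.4 kcal/mol too low.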